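`N#C[CH-:8][NH+:3]=[CH2:2].C[CH3:7]`

Let us start with the bonds. C2-C7 forms, C8-H7 forms, and C7-H7 breaks; C2-N3, drawn double in the starting ylide, drops to a single bond. We write the whole step on the board as `N#C[CH-:8][NH+:3]=[CH2:2].C[CH3:7]>>C[CH2:7][CH2:2][NH:3][CH2:8]C#N`.

The first partner is `N#C[CH-:8][NH+:3]=[CH2:2]`. It carries a formal negative charge on C8, next to the cyano group, and a formal positive charge on N3, which is doubly bonded to the methylene end C2. The other partner is ethane, `C[CH3:7]`, and all it offers is the bond between C7 and H7. In the product `C[CH2:7][CH2:2][NH:3][CH2:8]C#N` the ethyl carbon C7 sits on C2, the former H7 sits on C8, and both formal charges are gone.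

We located the saddle point and the minima on both sides at B3LYP-D3(BJ)/def2-SVP in the gas phase, and every other level is a single point on those structures. Before any energy goes on the board we fix the convention: what follows is electronic energy at B3LYP-D3(BJ)/def2-SVP in the gas phase wherever nothing else is named, with each barrier counted from the separated molecules.

Now our questions. How high is the barrier for this step? What does the number do when we keep the structures and change the level?

We take the shifts one at a time, beginning with the level whose name stands closest to that of the geometry. Set against B3LYP-D3(BJ)/def2-SVP, B3LYP/def2-SVP//B3LYP-D3(BJ)/def2-SVP raises the barrier, counted from the separated molecules, by 5.5 kcal/mol, both in electronic energy in the gas phase. Then we turn to the other level. Set against B3LYP-D3(BJ)/def2-SVP, ωB97M-V/def2-TZVP//B3LYP-D3(BJ)/def2-SVP moves the barrier, counted from the separated molecules, by 0.1 kcal/mol, which counts as about the same, both in electronic energy in the gas phase.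

That leaves the barriers themselves, which we write underneath one another: with the saddle point and the minima on both sides kept as optimised at B3LYP-D3(BJ)/def2-SVP, the barrier in electronic energy above the separated molecules in the gas phase comes to 40.9 kcal/mol at B3LYP-D3(BJ)/def2-SVP, 46.4 kcal/mol at B3LYP/def2-SVP and 41.1 kcal/mol at ωB97M-V/def2-TZVP.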